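The forecaster reasoned from the methoxy group on seeing the two structures: it should donate into the cumulene and make the carbon that bears it the nucleophilic end, a mistaken premise, since it is the ketene's own oxygen that makes that carbon nucleophilic, while methoxy donates toward the central carbon.

As drawn, from left to right, this step is a [2+2] cycloaddition of two ketenes to a 4-alkylidene beta-lactone (the diketene type). Partner A is `CCC=[C:1]=[O:9]`, which bears C1 and O9, and partner B is `CO[CH:6]=[C:2]=O`, which bears C2 and C6. C1 and C2 are the central ketene carbons, C6 carries the methoxy group, and the ethyl group stands on the carbon next to C1. The product as drawn holds a four-membered ring. Its new bonds are C6-C1 and C2-O9.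

The forecaster judged C1 to be the electrophilic end facing C6. It reasoned that C6 should approach C1 and send charge toward O9. It expected O9 to swing onto C2 only afterward and close the ring. The forecaster concluded that C6-C1 should be considerably more advanced than C2-O9 at the transition state. The forecaster thought that one bond well formed and the other only partly formed should place the transition state as central overall.

For the barrier, the forecaster argued, on the same mistaken premise about donation, that the methoxy group should raise the nucleophilicity of C6 and steady the zwitterionic character of the transition state. The ethyl group on partner A was thought to be a mild donor that would leave attack at C1 unhindered. The forecaster assumed that the gas phase would give a polar transition state no help. It concluded that the barrier should still come out below that of unsubstituted ketene dimerization.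

Now the calculation. For the energies, barriers are counted from the separated molecules; unless something else is named they are given in electronic energy, in the gas phase, at ωB97M-V/def2-TZVP//B3LYP-D3(BJ)/def2-SVP. The step as a whole brings a -39.4 kcal/mol reaction energy in electronic energy between the separate, relaxed molecules of the two sides at ωB97M-V/def2-TZVP//B3LYP-D3(BJ)/def2-SVP in the gas phase. On the frontier orbitals, the gap from the HOMO of partner A to the LUMO of partner B at B3LYP-D3(BJ)/def2-SVP, 4.6 eV, and the gap from the HOMO of partner B to the LUMO of partner A at B3LYP-D3(BJ)/def2-SVP, 4.7 eV, are about the same.

What does bending the two ketenes cost, and what does their contact pay back? The 14.5 kcal/mol of electronic energy to distort partner A, the 10.7 kcal/mol of electronic energy to distort partner B and the electronic interaction energy of -13.1 kcal/mol between them add up to the barrier of 12.1 kcal/mol in electronic energy above the separated molecules at B3LYP-D3(BJ)/def2-SVP in the gas phase. The electronic distortion energy of partner B at B3LYP-D3(BJ)/def2-SVP in the gas phase, 10.7 kcal/mol, is smaller than that of partner A, 14.5 kcal/mol.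

Next comes the barrier itself. On the geometries optimised at B3LYP-D3(BJ)/def2-SVP, the saddle point's and those of the minima on both sides, the barrier in electronic energy above the separated molecules in the gas phase comes to 12.1 kcal/mol at B3LYP-D3(BJ)/def2-SVP, 15.1 kcal/mol at M06-2X/6-311+G(d,p), 13.0 kcal/mol at M06-2X/6-31G(d), 14.8 kcal/mol at ωB97X-D/def2-SVP and 14.7 kcal/mol at ωB97M-V/def2-TZVP. The blind forecast of 20.0 kcal/mol for the barrier in electronic energy above the separated molecules at ωB97M-V/def2-TZVP//B3LYP-D3(BJ)/def2-SVP in the gas phase lies 5.3 kcal/mol over the calculated value.

Now the geometry of the saddle point, with a note on terms: by bond order is meant the Wiberg bond order in the IAO basis, by charge the IAO charge, at B3LYP-D3(BJ)/def2-SVP. The carbon-carbon contact appears with C6-C1 at 1.96 Å at the transition state. The forecast of 2.05 Å for C6-C1 is 0.09 Å longer than the calculated value and counts as a hit. For the carbon-oxygen contact the optimised structure has C2-O9 at 2.38 Å. The forecast of 2.35 Å for C2-O9 is 0.03 Å shorter than the calculated value and counts as a hit. For scale, the closed ring has C6-C1 at 1.52 Å at the product end of the path and C2-O9 at 1.39 Å.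

Between the ketenes, partner B has given up 0.33 e of charge at the transition state, and partner A has taken up 0.33 e of charge at the transition state. On the oxygen, the comparison is O9 with a charge of -0.29 e at the reactant end of the path against O9 with a charge of -0.45 e at the transition state.

How far have the two new bonds come? The saddle point carries a C6-C1 bond order of 0.39 and a C2-O9 bond order of 0.13. C6-C1 has covered 41% of the way to its product bond order, and C2-O9 has covered 13% of the way to its product bond order. The two forming bonds have made 27% of their change in bond order on average. The blind forecast that the transition state would be central does not hold: this is an early transition state.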